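`COC(=O)c1ccc(-c2cc[c:8](-[c:1]3[n:5][o:6][c:2](=O)[o:4]3)o2)cc1`

I start with what is drawn. C1 sits in a five-membered ring with N5, O6, C2 and O4. N5 is double-bonded to C1 and joined to O6. O4 links C1 to C2. C2 carries a carbonyl oxygen. Outside the ring, C1 holds C8, a furan carbon. The other side of the furan bears a benzene ring with a methyl ester group. That is my inventory. Here is the step: `COC(=O)c1ccc(-c2cc[c:8](-[c:1]3[n:5][o:6][c:2](=O)[o:4]3)o2)cc1>>COC(=O)c1ccc(-c2cc[c:8]([N:5]=[C:1]=[O:4])o2)cc1.O=[C:2]=[O:6]`. The step drawn here, read from left to right, is a loss of carbon dioxide from a dioxazolone to an isocyanate (the Lossen type).

Now the bonds. C8-N5 forms. C8-C1 breaks. N5-O6 breaks. C2-O4 breaks. So one bond forms and three break. C2 and O6 leave as carbon dioxide. C1, N5 and O4 stay with C8 as the isocyanate.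

I take the blind forecast next. The forecaster judged the nitrogen-oxygen bond to be the weakest link in the ring. It reasoned that the path would begin at N5-O6. The forecaster expected C2-O4 to stretch along with it. The forecaster reasoned that the shift of C8 to N5 would need an electron-poor nitrogen. It thought that the nitrogen would become so only once the ring had broken apart. So C2-O4 was expected to change before C8-N5. The forecaster pictured a path in two stages through one transition state. It expected the shift of C8 to come mostly after the saddle point. It expected that transition state to be central. The forecaster thought that the furan ring would lower the barrier. It reasoned that the departing carbon dioxide would lower it too.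

Now the path. Unless the sentence names something else, read every energy as electronic energy at B3LYP-D3(BJ)/def2-SVP in the gas phase and every barrier as measured from the minimum at the reactant end of the path. The bond orders are of Wiberg's kind, in the IAO basis.

The atoms to watch are N5, O6, C2 and O4. At 25% of the stretch of the path in which the bonds change, the electronic energy at B3LYP-D3(BJ)/def2-SVP in the gas phase is 37.7 kcal/mol above the minimum at the reactant end of the path, with C8-N5 at 2.15 Å (bond order 0.14), C8-C1 at 1.49 Å (0.93), N5-O6 at 1.85 Å (0.50), C2-O4 at 1.89 Å (0.38).

How high is the top? The calculation returns a barrier that comes to 42.9 kcal/mol above the minimum at the reactant end of the path, in electronic energy at ωB97M-V/def2-TZVP//B3LYP-D3(BJ)/def2-SVP in the gas phase. Beside it stands a barrier that comes to 39.2 kcal/mol above the minimum at the reactant end of the path, in electronic energy at B3LYP-D3(BJ)/def2-SVP in the gas phase. The blind forecast of 30.0 kcal/mol for the barrier in electronic energy above the minimum at the reactant end of the path at B3LYP-D3(BJ)/def2-SVP in the gas phase lies 9.2 kcal/mol under the calculated value.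

Where does the transition state lie? The transition state is reached at 32% of the stretch of the path in which the bonds change. On its position, the blind forecast that the transition state would be central holds: the four forming and breaking bonds have made 43% of their change in bond order at the transition state, on average: by that measure (under 40% early, over 60% late) it is central; where it lies on the way, in per cent of the stretch, is another measure.

How do the bonds stand there? C2-O4 is further along than C8-N5 at the transition state, and at the transition state, N5-O6 is further along than C8-C1.

Do the bonds change together or one after the other? The blind forecast that C2-O4 would change before C8-N5 along the path holds: along the path C8-N5 lags behind C2-O4. C2-O4 is half changed at 20% of the stretch of the path in which the bonds change, and C8-N5 is half changed at 54% of that stretch. N5-O6 is half changed at 25% of that stretch, and C8-C1 is half changed at 67% of that stretch. Along the path N5-O6 changes before C8-N5, and along the path C8-C1 lags behind C2-O4.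

For the shape of the path, the blind forecast that the path would run in two stages does not hold: the path runs in one stage.

I turn to C8 and its two bonds, C8-N5 and C8-C1. At 99% of the stretch of the path in which the bonds change, the electronic energy at B3LYP-D3(BJ)/def2-SVP in the gas phase is 19.2 kcal/mol below the minimum at the reactant end of the path, with C8-N5 at 1.41 Å (bond order 0.97), C8-C1 at 2.02 Å (0.09), N5-O6 at 2.72 Å (0.00), C2-O4 at 2.57 Å (0.01).

The path goes on beyond the point at 99% of that stretch: the energy there is still 29.0 kcal/mol above the minimum at the product end of the path. The step carries a -48.2 kcal/mol reaction energy between the minima at the two ends of the path, in electronic energy at B3LYP-D3(BJ)/def2-SVP in the gas phase.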